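The first thought on seeing `O=[C:3]1[O:8][C@H:9]2[CH:4]=[CH:2][C@:7]1(C(F)(F)F)[CH:5]=[C:11]2c1ncco1>>O=[C:3]=[O:8].FC(F)(F)[c:7]1[cH:2][cH:4][cH:9][c:11](-c2ncco2)[cH:5]1` would be that the carbonyl bridge should leave in one piece. As drawn, from left to right, this step is a retro-Diels-Alder loss of carbon dioxide from the bicyclic adduct of a 2-pyrone and an alkyne.

The drawing is easy to read. The reactant has two bridgeheads, C7 and C9. C7 carries the trifluoromethyl group and is joined to the carbonyl carbon C3, to C2 and to C5. C9 carries one hydrogen and is joined to the ring oxygen O8, to C4 and to C11. C11 bears the oxazolyl group. The carbocycle has two drawn double bonds, C2-C4 and C5-C11. Two bonds break, C7-C3 and C9-O8. C3 and O8 leave with the carbonyl oxygen as carbon dioxide, and the six carbons C7, C2, C4, C9, C11 and C5 stay behind as a benzene ring with both substituents still attached.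

The forecaster reasoned that the new benzene ring and the release of a very stable small molecule would make the step strongly exothermic. The forecaster concluded that the transition state should be early. The forecaster pictured both breaking bonds as only modestly stretched at that point. The forecaster judged the carbon-oxygen bond to be the weaker and more polar of the two, and it expected C9-O8 to stretch further. The forecaster thought that the trifluoromethyl group would disfavour positive character at C7. That effect should keep C7-C3 somewhat shorter and should add slightly to the barrier. The forecaster mistakenly thought that the oxazolyl group on C11 would help a little by spreading charge from the carbon-oxygen side, but C11 is the middle carbon of the allyl unit, and a charge at C9 cannot spread by conjugation into a group there. On that reasoning the forecaster guessed a figure for the barrier and a distance for each of the two bonds.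

Now the calculation. Unless something else is named, an energy here is an electronic energy at ωB97M-V/def2-TZVP on geometries from B3LYP-D3(BJ)/def2-SVP in the gas phase, and a barrier is counted from the reactant at its lowest located minimum. Start with the height of the climb. The climb to the saddle point comes out as a barrier of 20.0 kcal/mol in electronic energy above the reactant at its lowest located minimum at ωB97M-V/def2-TZVP//B3LYP-D3(BJ)/def2-SVP in the gas phase. The blind forecast of 24.0 kcal/mol for the barrier in electronic energy above the reactant at its lowest located minimum at ωB97M-V/def2-TZVP//B3LYP-D3(BJ)/def2-SVP in the gas phase was 4.0 kcal/mol too high. Beyond the saddle point lie the two products, with a reaction energy in electronic energy between the separate, relaxed molecules of the two sides at ωB97M-V/def2-TZVP//B3LYP-D3(BJ)/def2-SVP in the gas phase that comes to -45.5 kcal/mol.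

What does the saddle point look like? The path runs in one stage, and the transition state carries a single imaginary frequency of 617i cm-1. Look at the motion in that mode. C7-C3 makes up 48% of the stretching of the two breaking bonds in the imaginary mode, and C9-O8 makes up 52% of the stretching of the two breaking bonds in the imaginary mode.

Take the bond from C7 to the carbonyl carbon. The optimised structures have C7-C3 at 1.57 Å at the reactant end of the path and C7-C3 at 1.83 Å at the transition state. The forecast of 2.05 Å for C7-C3 was 0.22 Å too long. The carbon-oxygen bond at C9 comes next, and the calculation has C9-O8 at 1.46 Å at the reactant end of the path and C9-O8 at 1.89 Å at the transition state. The forecast of 2.15 Å for C9-O8 was 0.26 Å too long.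

Lengths are one measure of the bonds around the bridge, and bond orders are another. By bond order is meant the Wiberg bond order in the IAO basis, by charge the IAO charge, at B3LYP-D3(BJ)/def2-SVP. For the two bonds that tie the bridge to the ring, the bond order of C7-C3 at the transition state, 0.57, is larger than that of C9-O8, 0.47. Inside the departing unit the calculation has O8-C3 with a bond order of 1.42 at the transition state. From C7 into the carbocycle run C7-C2 with a bond order of 1.10 and C7-C5 with a bond order of 1.11. From C9 run C4-C9 with a bond order of 1.17 and C9-C11 with a bond order of 1.12. The two bonds drawn double in the reactant stand at C2-C4 with a bond order of 1.71 and C5-C11 with a bond order of 1.61.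

How far has each bridge bond come? C7-C3 has made 34% of its change in bond order, and C9-O8 has made 48% of its change in bond order. On average the two breaking bonds stand at 41% of their change in bond order. The blind forecast that the transition state would be early does not hold: this is a central transition state.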